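`Br[C:1]#[N+:3][O-:4].COC[CH:6]=[CH2:7]`

Five atoms make up the ring in which the bonds change: C1, N3 and O4 of `Br[C:1]#[N+:3][O-:4]`, and C6 and C7 of `COC[CH:6]=[CH2:7]`. What do you see when you draw that ring? You see a three-atom chain, C1, N3 and O4, whose two ends must each reach one carbon of the double bond. And what tells those two carbons apart? C6 carries the methoxymethyl group, and C7 is a plain methylene end. You can therefore pair the atoms in two ways.

Take one pairing, the substituted carbon at carbon path: `Br[C:1]#[N+:3][O-:4].COC[CH:6]=[CH2:7]>>COC[C@H:6]1[C:1](Br)=[N:3][O:4][CH2:7]1`. Here C1-C6 and O4-C7 are the two new bonds, and the product is `COC[C@@H]1CON=C1Br`. Now take the other pairing, the substituted carbon at oxygen path: `Br[C:1]#[N+:3][O-:4].COC[CH:6]=[CH2:7]>>COC[C@H:6]1[O:4][N:3]=[C:1](Br)[CH2:7]1`. This time C1-C7 and O4-C6 are the two new bonds, and the product is `COC[C@@H]1CC(Br)=NO1`.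

What do the two paths share? In each, C6-C7 drops to a single bond and C1-N3 drops to a double bond. Each product is a five-membered ring, with the bromine on C1 and the methoxymethyl group on C6. What differs? Read the rings atom by atom. In one, C6 is bonded to C1, and C7 is bonded to O4. In the other, C6 is bonded to O4, and C7 is bonded to C1.

That leaves you with three open questions. How far have the new bonds come at each transition state? How high is each barrier? Can the calculation separate the two paths at all?

Begin with the bonds, and with what the word means here: bond orders are Wiberg bond orders in the IAO basis, at B3LYP-D3(BJ)/def2-SVP. Walk the pairing of C1 with C6 up to its saddle point. In the calculation, C1-C6 has made 27% of its change in bond order at the transition state of the substituted carbon at carbon path, and O4-C7 has made 24% of its change in bond order. Now turn to the pairing of C1 with C7. Computed the same way, C1-C7 has made 25% of its change in bond order at the transition state of the substituted carbon at oxygen path, and O4-C6 has made 19% of its change in bond order.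

What does it take to reach these two saddle points? For the energies that come next, barriers are counted from the separated molecules; unless something else is named they are given in electronic energy, in the gas phase, at ωB97M-V/def2-TZVP//B3LYP-D3(BJ)/def2-SVP. Set the two paths side by side, and the barrier in electronic energy above the separated molecules at ωB97M-V/def2-TZVP//B3LYP-D3(BJ)/def2-SVP in the gas phase on the substituted carbon at carbon path, 10.7 kcal/mol, and that on the substituted carbon at oxygen path, 9.9 kcal/mol, are about the same. How wide is the gap between them? The barrier in electronic energy above the separated molecules at ωB97M-V/def2-TZVP//B3LYP-D3(BJ)/def2-SVP in the gas phase of the substituted carbon at oxygen path and that of the substituted carbon at carbon path lie 0.8 kcal/mol apart, which counts as about the same. Can you name one path from these barriers? The substituted carbon at oxygen path and the substituted carbon at carbon path lie too close to name a winner.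

What, then, can you say about the two transition states themselves? Start with the new bonds, taken as a pair on each path. The mean share of their change in bond order that the two forming bonds have made at the transition state of the substituted carbon at carbon path, 25%, and that at the transition state of the substituted carbon at oxygen path, 22%, are about the same. Where do the saddle points stand on the way from the starting molecules to the rings? The transition state is early in both paths. And how evenly do the two new bonds share the work on each path? The synchronicity at the transition state of the substituted carbon at carbon path, 0.93, is larger than that at the transition state of the substituted carbon at oxygen path, 0.87.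

Now look beyond the saddle points to the two rings you drew at the start. The reaction energy in electronic energy between the separate, relaxed molecules of the two sides at ωB97M-V/def2-TZVP//B3LYP-D3(BJ)/def2-SVP in the gas phase on the substituted carbon at carbon path, -58.4 kcal/mol, is higher than that on the substituted carbon at oxygen path, -60.7 kcal/mol.

A further comparison remains, this time with the level that produced the geometries. The barrier in electronic energy above the separated molecules at B3LYP-D3(BJ)/def2-SVP in the gas phase on the substituted carbon at carbon path, 5.9 kcal/mol, and that on the substituted carbon at oxygen path, 5.2 kcal/mol, are about the same.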